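The bonds to be made in `[CH2:7]=[N+:5]=[N-:6].COC(=O)[C:2]#[N:4]>>COC(=O)[C:2]1=[N:4][N:6]=[N:5][CH2:7]1` are C7-C2 and N6-N4. Nothing breaks outright as drawn: C7-N5 drops to a single bond and C2-N4 drops to a double bond.

On the left stand two small molecules. One is a chain of three atoms, C7, N5 and N6, with a plus charge on N5 and a minus charge on N6. The other has a carbon-nitrogen triple bond running from C2 to N4, with the ester group on C2. C7 joins C2 and N6 joins N4, so the chain closes onto the triple bond and a five-membered ring results, running C2, N4, N6, N5, C7. The ester group stays on C2, C7 becomes a ring methylene, and the formal charges are gone.

As drawn, from left to right, this step is a 1,3-dipolar cycloaddition of a diazo compound to a nitrile.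

What I want from a calculation is a figure for the climb to the saddle point, where the reacting atoms form a ring of five atoms. That saddle point and the minima on both sides were optimised at B3LYP-D3(BJ)/def2-SVP, and every other level here is a single point on those geometries. How high is the barrier? If I change the basis set or the functional, which way does the figure shift, and by how much?

Unless something else is named, an energy here is an electronic energy at B3LYP-D3(BJ)/def2-SVP in the gas phase, and a barrier is counted from the separated molecules.

Start with the change of basis set: set against B3LYP-D3(BJ)/def2-SVP, B3LYP-D3(BJ)/def2-TZVP//B3LYP-D3(BJ)/def2-SVP raises the barrier, counted from the separated molecules, by 2.9 kcal/mol, both in electronic energy in the gas phase. The change of functional comes next: set against B3LYP-D3(BJ)/def2-SVP, PBE0-D3(BJ)/def2-SVP//B3LYP-D3(BJ)/def2-SVP lowers the barrier, counted from the separated molecules, by 1.4 kcal/mol, both in electronic energy in the gas phase.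

Now for the barriers themselves: on the geometries optimised at B3LYP-D3(BJ)/def2-SVP, the saddle point's and those of the minima on both sides, the barrier in electronic energy above the separated molecules in the gas phase comes to 11.3 kcal/mol at B3LYP-D3(BJ)/def2-SVP, 14.2 kcal/mol at B3LYP-D3(BJ)/def2-TZVP and 9.9 kcal/mol at PBE0-D3(BJ)/def2-SVP.

That leaves the other end of the path. How does the product stand against the two starting molecules? The calculation gives a reaction energy of -16.8 kcal/mol in electronic energy between the separate, relaxed molecules of the two sides at B3LYP-D3(BJ)/def2-SVP in the gas phase. With the change of basis set, the figure is a reaction energy of -13.7 kcal/mol in electronic energy between the separate, relaxed molecules of the two sides at B3LYP-D3(BJ)/def2-TZVP//B3LYP-D3(BJ)/def2-SVP in the gas phase. With the change of functional, the step comes out with a reaction energy of -25.4 kcal/mol in electronic energy between the separate, relaxed molecules of the two sides at PBE0-D3(BJ)/def2-SVP//B3LYP-D3(BJ)/def2-SVP in the gas phase. Outside that comparison, ωB97M-V/def2-TZVP, which benchmarks usually find more accurate, gives this step a reaction energy of -20.8 kcal/mol on the same geometries. ωB97M-V/def2-TZVP also gives this step a barrier of 15.1 kcal/mol, though it may overshoot there.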